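`NC(=O)[N:2](N)[CH2:4][CH2:5]O`

The bonds to be made and broken, C5-H4 on the one side and C4-H4 and C4-C5 on the other, stand in this reaction: `NC(=O)[N:2](N)[CH2:4][CH2:5]O>>[H]/[C-:4]=[N+:2](\N)C(N)=O.O[CH3:5]`. The bonds that change in this step: a carbon-hydrogen bond forms, a carbon-carbon bond breaks, a carbon-hydrogen bond breaks and a carbon-nitrogen single bond becomes a double bond; the members of its class, steps that start from one molecule, drawn from two public data sets and recomputed here, share this pattern. Of a structure only the changing bonds, and which of them have an atom in common, decide on membership; 10 non-hydrogen atoms is the largest member's size.

The reactant is one open-chain molecule. Its centre is N2, a nitrogen with three neighbours: a carbonyl carbon that also carries an amino group, a second amino group bonded directly to N2, and C4. C4 is a methylene carbon, with H4 as one of its two hydrogens, and it is joined to C5. C5 is a second methylene carbon and bears a hydroxyl group.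

H4 changes partner: C4-H4 breaks and C5-H4 forms. C4-C5 breaks as well, and two molecules result. One is methanol, in which C5 bears three hydrogens, the former H4 among them, and the hydroxyl group. In the other, C4-N2 rises to a double bond, C4 bears one hydrogen and a formal negative charge, and N2 carries a formal positive charge. At the saddle point C4, C5 and H4 form a ring, and N2 lies outside it.

In this class one molecule passes through the saddle point; its barriers here are measured from the minimum at the reactant end of the path, at B3LYP-D3(BJ)/def2-SVP, gas phase, on that level's own geometries and harmonic frequencies. No vibration is ever at rest; what all of them keep at absolute zero is the zero-point energy, and its change enters the barrier. This step has an electronic barrier of 83.0 kcal/mol; with zero-point energy it stands at 77.9 kcal/mol: a correction of -5.1 kcal/mol. 89 steps of the class are counted: their median correction is -5.0 kcal/mol, and four of five run from -5.6 kcal/mol to -4.2 kcal/mol; this step's correction lies inside that range. The rule to carry over: electronic barrier less 5.0 kcal/mol gives the barrier with zero-point energy, within 0.8 kcal/mol for at least four in five counted steps. Tried on this step: 83.0 kcal/mol with 5.0 kcal/mol taken off comes to 78.0 kcal/mol; the calculation gives 77.9 kcal/mol: 0.1 kcal/mol off, inside the margin.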